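The reactant `[H]/N=[C:7](/[O:4][CH2:5][NH2:1])[C:8](=C)C` is an imidate. Its carbon C7 bears an imine nitrogen, the oxygen O4 and the alkenyl carbon C8, which in turn carries a methyl group and a terminal methylene group. On the other side of O4 sits C5, a methylene carbon that also holds the amino nitrogen N1 and the hydrogen H5. The step, `[H]/N=[C:7](/[O:4][CH2:5][NH2:1])[C:8](=C)C>>[NH2+:1]=[CH-:5].C=[CH:8]C.N=[C:7]=[O:4]`, splits this molecule into three fragments. C8-H5 forms, C5-H5 breaks, C7-C8 breaks and C5-O4 breaks. As drawn, C8 leaves within `C=[CH:8]C`, C7 and O4 within `N=[C:7]=[O:4]`, and C5 stays with N1 in `[CH-:5]=[NH2+:1]`, where C5 keeps a single hydrogen. The reacting atoms H5, C5, O4, C7 and C8 close a ring of five atoms at the transition state.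

From the structures the forecaster reasoned that the fragment built on C5 would be a poor product, a divalent carbon supported only by the lone pair of its nitrogen neighbour. The forecaster concluded that the step should therefore cost a great deal of energy and that the barrier should be correspondingly high. Because the products were expected to lie above the reactant, the transition state should sit late. The forecaster thought that the hydrogen on C5 would be mobilised by the adjoining amino group and oxygen, so that its transfer should run ahead of the cleavage of C7-C8. The forecaster pictured a profile in two stages, with hydrogen motion expected to come before the breaking of the heavy-atom bonds.

Two conventions are needed to follow the path. For the energies, barriers are counted from the minimum at the reactant end of the path; unless something else is named they are given in electronic energy, in the gas phase, at B3LYP-D3(BJ)/def2-SVP. For the bonds, the bond orders are of Wiberg's kind, in the IAO basis.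

At the reactant end of the bond-changing stretch the thing to inspect is where H5 stands between its two carbons and how the two bonds to the imidate core compare with ordinary single bonds: at 1% of the stretch of the path in which the bonds change the electronic energy at B3LYP-D3(BJ)/def2-SVP in the gas phase is 21.9 kcal/mol above the minimum at the reactant end of the path, with C8-H5 at 2.35 Å (bond order 0.01), C5-H5 at 1.09 Å (0.94), C7-C8 at 1.52 Å (0.96), C5-O4 at 1.68 Å (0.72).

What is the sequence from there? The calculation gives an answer for the carbon-oxygen bond: along the path C7-C8 lags behind C5-O4. Likewise, along the path C5-O4 changes before C5-H5. The forecast that hydrogen motion would come before the breaking of the heavy-atom bonds therefore does not hold for C5-O4. On the hydrogen transfer against the carbon-carbon cleavage: the blind forecast that C5-H5 would change before C7-C8 along the path stays open: the calculation does not settle it. On the shape of the profile: the forecast that the path would run in two stages does not hold: the path runs in one stage.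

Where does the top of the path lie? According to the calculation, the transition state lies at 62% of the stretch of the path in which the bonds change. On its position: the blind forecast that the transition state would be late holds: judged by how far the bond changes have come, the transition state is late.

How high is that top? The calculation gives an 86.5 kcal/mol barrier in electronic energy above the minimum at the reactant end of the path at B3LYP-D3(BJ)/def2-SVP in the gas phase. A single-point treatment on the same geometry gives a 92.8 kcal/mol barrier in electronic energy above the minimum at the reactant end of the path at ωB97M-V/def2-TZVP//B3LYP-D3(BJ)/def2-SVP in the gas phase. On the height: the blind forecast of 55.0 kcal/mol for the barrier in electronic energy above the minimum at the reactant end of the path at B3LYP-D3(BJ)/def2-SVP in the gas phase came out 31.5 kcal/mol too low.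

What remains is the product end, where the question is whether the three fragments are separate and where the energy stands: at 100% of the stretch of the path in which the bonds change the electronic energy at B3LYP-D3(BJ)/def2-SVP in the gas phase is 61.4 kcal/mol above the minimum at the reactant end of the path, with C8-H5 at 1.10 Å (bond order 0.85), C5-H5 at 1.99 Å (0.08), C7-C8 at 2.69 Å (0.02), C5-O4 at 2.58 Å (0.03).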